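`CC[S+:5]([CH2:2][CH3:1])[CH-:9]C(C)(C)C>>[CH2:1]=[CH2:2].CC[S:5][CH2:9]C(C)(C)C`

`CC[S+:5]([CH2:2][CH3:1])[CH-:9]c1c(F)c(F)c(F)c(F)c1F>>[CH2:1]=[CH2:2].CC[S:5][CH2:9]c1c(F)c(F)c(F)c(F)c1F`

The pair shown is made of two reactions of a single class: each time, from left to right as drawn, an alpha',beta elimination of a free sulfonium ylide over five centres, the ylide carbon taking the beta hydrogen, giving an alkene and a sulfide.

In the tert-butyl member and the pentafluorophenyl member alike, one molecule stands on the left-hand side and two on the right-hand side. On the left, the sulfur atom S5 has a formal positive charge and three carbon substituents. One is an unlabelled ethyl group. The second is an ethyl group labelled from sulfur outwards: C2 is bonded to S5, and C1 carries H1. The third is C9, which has a formal negative charge and one hydrogen. On the right stand ethene, made up of C1 and C2, and a neutral sulfide, in which S5 is bonded to the unlabelled ethyl group and to C9. The right-hand side has one new bond, H1-C9, and C1-C2 rises to a double bond. H1-C1 and C2-S5 are gone. C9 therefore carries two hydrogens on the right, one of them the former H1.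

The one group that is changed is the substituent on C9. In the tert-butyl member, C9 is bonded to a carbon bearing three methyl groups. In the pentafluorophenyl member, C9 is bonded to one carbon of a six-membered ring, and each of the other five ring carbons bears fluorine. On both sides of each reaction, this group stands directly on C9, an atom whose bonds change, and next to S5.

The same structures, optimised at B3LYP-D3(BJ)/def2-SVP, are used for both kinds of energy, and the harmonic frequencies come from that level; a difference of 1.0 kcal/mol or less is too close to call; above that, the lower reaction energy is the more negative or less positive one; the reaction energies compared come from the single level B3LYP-D3(BJ)/def2-SVP, for the gas phase; both reaction energies are defined alike: the difference between the separate, relaxed molecules of the two sides, with the left-hand side subtracted; in the free energies the temperature is 298.15 K and each molecule is an ideal gas at 1 atm; where one molecule becomes two, vibration is traded for the free motion of a further molecule, and the entropy so gained puts the reaction energy in free energy below the electronic one.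

The tert-butyl member has a reaction energy of -29.6 kcal/mol in electronic energy, the pentafluorophenyl member one of -18.5 kcal/mol: the tert-butyl member is lower in reaction energy by 11.1 kcal/mol.

The reaction energies in free energy are -40.6 kcal/mol (the tert-butyl member) and -30.2 kcal/mol (the pentafluorophenyl member); the two differ by 10.4 kcal/mol, with the tert-butyl member the lower.

The difference, the pentafluorophenyl member's reaction energy less the tert-butyl member's, is itself a reaction energy: that of a formal exchange, the pentafluorophenyl member's reaction run forwards and the tert-butyl member's run backwards.

The shifts from electronic energy to free energy are -11.0 kcal/mol (the tert-butyl member) and -11.7 kcal/mol (the pentafluorophenyl member); the difference was +11.1 kcal/mol and becomes +10.4 kcal/mol: a change of 0.7 kcal/mol.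

For this class the count runs over 45 pairs, which draw on 38 reactions: 0.4 kcal/mol is the median size of a difference's change, 13.4 kcal/mol that of a reaction energy's shift; in eight pairs out of ten the change is 0.9 kcal/mol or less; for the 33 pairs that can be ranked in electronic energy, the ranking in free energy is the same in 31, reversed in none and too close to call in 2; the pairs counted for the class include this pair.

In the case of one more pair from this class, estimate the difference in free energy by the one in electronic energy; eight times out of ten the two lie within 0.9 kcal/mol; the ranking is kept in 31 of 33 ranked pairs; a difference changes by 0.4 kcal/mol in the median, a reaction energy on its own shifts by 13.4 kcal/mol: at least twice as much; agreement between the two settings is counted; the accuracy of the harmonic treatment is a separate matter.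

Carried over unchanged, this pair's difference would be off by 0.7 kcal/mol, within the 0.9 kcal/mol allowed; and the tert-butyl member keeps the lower reaction energy from electronic energy to free energy.

How often such an estimate holds was counted on some computed cases of the class; for further cases it may hold less often.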